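The bonds to be made and broken stand in the atom labels of `COC(=O)[CH:6]=[N+:7]=[N-:1].C/[CH:4]=[N:3]/C>>COC(=O)[C@H:6]1[N:7]=[N:1][N:3](C)[C@H:4]1C`. The step drawn here, read from left to right, is a 1,3-dipolar cycloaddition of a diazo compound to an imine. Two bonds form, C6-C4 and N1-N3, and each joins an atom of one molecule to an atom of the other. C6-N7 drops to a single bond, and C4-N3 drops to a single bond. No pair of bonded atoms comes apart. The left side holds two molecules. One is methyl diazoacetate, in which C6, N7 and N1 form a chain ending at N1. The methyl ester group stands on C6, which also carries one hydrogen. N7 bears a formal positive charge and N1 a formal negative charge. The other molecule is the imine of acetaldehyde and methylamine, drawn as the E isomer. A methyl group stands on C4, and another stands on N3. The right side holds one molecule, a triazoline, with no formal charge on any atom. Its five-membered ring runs through C6, N7, N1, N3 and C4, and the one double bond of the ring lies between N7 and N1. C6 and C4 are the two stereocentres of this product, each drawn with a defined configuration. On the left side, each of these two carbons is doubly bonded and is not a stereocentre.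

Both reaction energies are taken between the separate, relaxed molecules of the two sides, the reactant side's energy being taken off the product side's; the class is one in which two molecules become one; energies, geometries and harmonic frequencies alike come from B3LYP-D3(BJ)/def2-SVP, gas phase; each species counts as an ideal gas at 1 atm, 298.15 K. In electronic energy the reaction energy is -18.0 kcal/mol, in free energy 0.1 kcal/mol: this step's correction comes to +18.1 kcal/mol. Two molecules end as one, so free motion has turned into vibration: the entropy term alone comes to +14.4 kcal/mol; zero-point energy and thermal enthalpy make up the other +3.7 kcal/mol of the correction. Class aside, over 22,021 computed steps in which two molecules become one, none larger than 28 non-hydrogen atoms, +18.1 kcal/mol is the median correction, and from +16.1 kcal/mol to +19.7 kcal/mol lie four in five; a step of an unknown class can go by this: add 18.1 kcal/mol to its electronic reaction energy, give or take 2.0 kcal/mol. The margin is too narrow for some kinds of joining, though, whose correction is only about 15 kcal/mol. Within the class, over 68 counted steps, the correction has its median at +18.6 kcal/mol; +17.5 kcal/mol to +19.5 kcal/mol holds four of five; this step lies inside that range. With the class known, add 18.6 kcal/mol to a further step's electronic reaction energy to get the one in free energy, with a margin of 1.1 kcal/mol, as far as that range reaches from the median; both margins are on the correction between the two kinds of energy, neither on the level's own error. On this step the rule by the count of molecules gives 0.1 kcal/mol, which is the computed value to the tenth. The class's rule yields -18.0 kcal/mol plus 18.6 kcal/mol, that is 0.6 kcal/mol, and leaves 0.5 kcal/mol to the computed 0.1 kcal/mol: inside the class's margin of 1.1 kcal/mol; the nearer estimate is the coarser one.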